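I start with the bonds in `[CH:4]#[N+:3][O-:2].CC(=O)[C:1]1=[CH:7]C(=O)C=CC1=O>>CC(=O)[C@@:1]12C(=O)C=CC(=O)[C@@H:7]1[CH:4]=[N:3][O:2]2`. C4-C7 has to form. O2-C1 has to form. That makes two new bonds, and the drawing shows no bond broken. As drawn, from left to right, this step is a 1,3-dipolar cycloaddition of a nitrile oxide to an alkene.

Now I read the left side atom by atom. The small partner is a chain of three heavy atoms: C4, N3, O2. C4 carries a hydrogen. N3 carries the positive charge and O2 the negative charge. C4-N3 is drawn as a triple bond. I write that down.

The other partner has a ring of six carbons. C1 carries the acetyl group and C7 carries a hydrogen. C7-C1 is a ring double bond, and this is the one that reacts. Two ring carbonyl groups flank it, and the second ring double bond lies opposite it.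

Now the right side. A new ring of five atoms has closed: C1, C7, C4, N3, O2. It shares C7-C1 with the old ring. C7-C1 drops to a single bond. C4-N3 is drawn as a double bond here. N3-O2 is drawn as a single bond on both sides. C1 now has bonds to O2, to C7 and to two carbonyl carbons. That settles the bookkeeping, so I move on to the path.

I need my conventions in place. Unless the sentence names something else, read every energy as electronic energy at B3LYP-D3(BJ)/def2-SVP in the gas phase and every barrier as measured from the complex of the two partners. Also, by bond order is meant the Wiberg bond order in the IAO basis.

My eye goes to C4 and C7, and to O2 and C1. The point at 1% of the stretch of the path in which the bonds change has an electronic energy at B3LYP-D3(BJ)/def2-SVP in the gas phase of 4.5 kcal/mol above the complex of the two partners, with 2.53 Å for C4-C7 (bond order 0.07), 2.63 Å for O2-C1 (0.04).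

Where does the transition state lie? The transition state is reached at 30% of the stretch of the path in which the bonds change.

How high is it? The calculation finds a barrier of 10.2 kcal/mol at B3LYP-D3(BJ)/def2-SVP in the gas phase, in electronic energy, above the complex of the two partners. Right beside it stands a barrier of 13.6 kcal/mol at ωB97M-V/def2-TZVP//B3LYP-D3(BJ)/def2-SVP in the gas phase, in electronic energy, above the complex of the two partners.

How far have the two forming bonds come at that saddle point? At the transition state the two forming bonds stand, on average, at 27% of their change in bond order; under 40% counts as early and over 60% as late, so it is early; the per cent of the stretch measures something else, the place on the way.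

Which of the two has come further there? At the transition state, C4-C7 is further along than O2-C1.

Do the bonds change together or one after the other? Along the path C4-C7 changes before O2-C1.

At what place does each bond pass the midpoint of its change? C4-C7 has made half of its change by 38% of the stretch of the path in which the bonds change, and O2-C1 has made half of its change by 64% of that stretch.

I note the overall form of the path. The path has a single stage.

Now I go back to the same two atom pairs, C4 with C7 and O2 with C1. The point at 97% of the stretch of the path in which the bonds change has an electronic energy at B3LYP-D3(BJ)/def2-SVP in the gas phase of 21.9 kcal/mol below the complex of the two partners, with 1.52 Å for C4-C7 (bond order 0.96), 1.60 Å for O2-C1 (0.80).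

At 97% of that stretch the path is not yet at its end: the energy there lies 6.3 kcal/mol above the minimum at the product end of the path.

The step as a whole has a -28.2 kcal/mol reaction energy at B3LYP-D3(BJ)/def2-SVP in the gas phase, in electronic energy, between the minima at the two ends of the path. B3LYP-D3(BJ)/def2-SVP puts this step's reaction energy too high: on the same geometries ωB97M-V/def2-TZVP gives -37.4 kcal/mol.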